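The bonds to read in `O=[C:6]1[N:5](O)[CH2:3][CH2:7]1>>[CH2:7]=[CH2:3].O=[C:6]=[N:5]O` are C7-C6, C3-N5, C3-C7 and N5-C6. A class means here the same pattern of bonds that form, break or change their order, between the same elements; its members are steps of two public data sets, computed anew.

What is the starting molecule? The reactant, `O=[C:6]1[CH2:7][CH2:3][N:5]1O`, is a four-membered lactam with a hydroxy group on the ring nitrogen. Its ring runs from C6 to N5, on to C3, on to C7 and back to C6.

What sits at each reacting atom? C6 is the carbonyl carbon: it bears the carbonyl oxygen and is bonded to N5 and C7. N5 bears the hydroxy group and is bonded to C6 and C3. C3 and C7 are methylene carbons, each with two hydrogens and nothing else beyond its ring bonds.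

Which bonds break? Two do, C7-C6 and C3-N5. These two bonds share no atom, and each joins a methylene carbon to a ring neighbour.

Does any new connection form? None does: the two remaining ring bonds stay in place. C3-C7 rises to a double bond. N5-C6 rises to a double bond.

What do the reacting atoms form at the saddle point? C3, C7, C6 and N5 form a ring of four atoms there.

What stands at the end? The ring is open and there are two molecules. One is ethene, `[CH2:7]=[CH2:3]`, with C3 and C7 as its two methylene ends. The other is `O=[C:6]=[N:5]O`, an isocyanate: C6 now bears double bonds to its oxygen and to N5, and N5 bears the hydroxy group.

Counted from the minimum at the reactant end of the path: electronic energies, gas phase, geometries from B3LYP-D3(BJ)/def2-SVP throughout.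

Between M06-2X/def2-TZVP and ωB97M-V/def2-TZVP this step's barrier moves by +0.2 kcal/mol: from 49.5 kcal/mol to 49.7 kcal/mol. The class's own record, 85 steps computed alike: a median move of +0.6 kcal/mol, eight of ten from -0.3 kcal/mol to +1.7 kcal/mol: this step lies inside that span. What to allow for on a next step of this class computed alike: 1.1 kcal/mol around the barrier at M06-2X/def2-TZVP with the class's median added, as in eight of ten or more of these steps. For this step too the sum came within the allowance: 50.1 kcal/mol, 0.4 kcal/mol from its barrier at ωB97M-V/def2-TZVP; taken as it is, the barrier at M06-2X/def2-TZVP misses that at ωB97M-V/def2-TZVP by 0.2 kcal/mol; this step is itself among the 85 steps counted.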